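On first sight of the two structures the forecaster thought of a polar match between two cumulenes. The reaction as drawn is `C[C:5](C)=[C:3]=O.CC(Cl)=[C:4]=[O:8]>>C/C(Cl)=[C:4]1/[C:5](C)(C)[C:3](=O)[O:8]1`. As drawn, from left to right, this step is a [2+2] cycloaddition of two ketenes to a 4-alkylidene beta-lactone (the diketene type). In the calculation, partner A is `C[C:5](C)=[C:3]=O`, which bears C3 and C5, and partner B is `CC(Cl)=[C:4]=[O:8]`, which bears C4 and O8. In the drawing, C5 carries two methyl groups and is double-bonded to C3, which also carries the oxygen that stays outside the new ring. C4 is double-bonded to O8 and to the carbon that bears the chlorine and a methyl group. Two bonds form, C5-C4 and C3-O8. C5-C3 and C4-O8 each drop to a single bond. The product as drawn carries a four-membered ring.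

The forecaster reasoned that C5 should be the nucleophilic end of its ketene and that its two methyl groups should make it a good donor. C4 was expected to be the electrophilic site, and the neighbouring chlorine was expected to make it a better acceptor. The forecaster pictured C5 reaching toward C4 first, with O8 only then starting to lean toward C3 as charge separated between the partners. At the saddle point C5-C4 should therefore be the advanced bond, and C3-O8 should still be long. The forecaster argued that the loss of translational and rotational freedom should add an entropic cost to the enthalpic climb of a polarised pair. The forecaster concluded that the transition state should be central, since one bond would be largely made and the other would have hardly begun.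

The energies come next. Barriers are counted from the separated molecules; unless something else is named they are given in free energy (low modes after Grimme, 1 atm), in the gas phase, at PBE0-D3(BJ)/def2-TZVP//B3LYP-D3(BJ)/def2-SVP. Over the whole step the calculation arrives at a -26.0 kcal/mol reaction energy in free energy (low modes after Grimme, 1 atm) between the separate, relaxed molecules of the two sides at PBE0-D3(BJ)/def2-TZVP//B3LYP-D3(BJ)/def2-SVP in the gas phase. The climb begins with a barrier of 11.5 kcal/mol in electronic energy above the separated molecules at B3LYP-D3(BJ)/def2-SVP in the gas phase. Behind that figure stand the costs of reshaping the two molecules: the electronic distortion energy of partner A at B3LYP-D3(BJ)/def2-SVP in the gas phase, 15.7 kcal/mol, is smaller than that of partner B, 37.1 kcal/mol. Against these costs stands an electronic interaction energy of -41.4 kcal/mol between the two distorted partners at the transition state at B3LYP-D3(BJ)/def2-SVP in the gas phase. Two continuum media give a view beyond the isolated pair. Going from the gas phase to the SMD (solvation model based on density) continuum model of toluene at B3LYP-D3(BJ)/def2-SVP, in electronic energy, lowers the barrier, counted from the separated molecules, by 1.3 kcal/mol. Going from the gas phase to the SMD (solvation model based on density) continuum model of acetonitrile at B3LYP-D3(BJ)/def2-SVP, in electronic energy, lowers the barrier, counted from the separated molecules, by 4.6 kcal/mol. Back in the gas phase with free energies, the barrier in free energy (low modes after Grimme, 1 atm) above the separated molecules in the gas phase, always with the saddle point and the minima on both sides as optimised at B3LYP-D3(BJ)/def2-SVP, comes to 26.5 kcal/mol at B3LYP-D3(BJ)/def2-SVP, 27.0 kcal/mol at M06-2X/6-31G(d), 29.2 kcal/mol at M06-2X/def2-TZVP, 23.1 kcal/mol at PBE0-D3(BJ)/def2-SVP and 25.6 kcal/mol at PBE0-D3(BJ)/def2-TZVP. The blind forecast of 27.0 kcal/mol for the barrier in free energy (low modes after Grimme, 1 atm) above the separated molecules at PBE0-D3(BJ)/def2-TZVP//B3LYP-D3(BJ)/def2-SVP in the gas phase lies 1.4 kcal/mol over the calculated value and counts as a hit.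

The geometry of the saddle point is the next question. The optimised structure has a single imaginary frequency of 93i cm-1. Between the two carbons, the calculation locates a C5-C4 distance of 1.69 Å at the transition state, and the forecast of 2.05 Å for C5-C4 is 0.36 Å longer than the calculated value. The path ends with a C5-C4 distance of 1.52 Å at the product end of the path. The carbon-oxygen contact stands at a C3-O8 distance of 2.60 Å at the transition state, and the forecast of 2.45 Å for C3-O8 is 0.15 Å shorter than the calculated value and counts as a hit. That same path closes on a C3-O8 distance of 1.40 Å at the product end of the path. The motion across the saddle divides between the two contacts: C5-C4 makes up 20% of the stretching of the two forming bonds in the imaginary mode, and C3-O8 makes up 80% of the stretching of the two forming bonds in the imaginary mode.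

The electronic structure comes last. The bond orders are of Wiberg's kind, in the IAO basis and the charges are IAO charges, at B3LYP-D3(BJ)/def2-SVP. The two new bonds stand at a bond order of 0.69 for C5-C4 at the transition state and a bond order of 0.09 for C3-O8. The two bonds drawn double in the partners stand at a bond order of 1.17 for C5-C3 and a bond order of 1.48 for C4-O8. On the carbon with the two methyl groups the calculation has C5 with a charge of -0.18 e at the reactant end of the path and C5 with a charge of -0.04 e at the transition state. The oxygen of partner B appears as O8 with a charge of -0.27 e at the reactant end of the path and O8 with a charge of -0.55 e at the transition state. Counted as progress, C5-C4 has made 71% of its change in bond order, and C3-O8 has made 9% of its change in bond order. The two forming bonds have made 40% of their change in bond order on average. The blind forecast that the transition state would be central holds: the transition state is central.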